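The reactant `CCC/[CH:3]=[CH:1]\[O:5][CH2:4]/[CH:9]=[CH:7]/C` carries a propyl group on C3 and a methyl group on C7, the two carbons that are to be joined. C3 is the outer end of the vinyl unit bound to O5 through C1, and the propyl group stands on the same side of the C3-C1 double bond as O5. C7 is the outer end of the second unit, reached from O5 through the methylene carbon C4 and then C9, and its methyl group stands across the C9-C7 double bond from C4. C1 and C9 each carry one hydrogen, and C4 carries two.

Comparing the two sides of the reaction, C3-C7 forms and O5-C4 breaks. C1-O5 rises to a double bond, as does C4-C9, while C3-C1 and C9-C7 each drop to a single bond. The reacting atoms C3, C1, O5, C4, C9 and C7 form a ring of six atoms at the transition state.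

Both paths change exactly these bonds, and they go by two different names, boat and chair, after the shape of that ring. The boat path leads to `[CH2:4]=[CH:9][C@@H:7](C)[C@@H:3]([CH:1]=[O:5])CCC` and the chair path to `[CH2:4]=[CH:9][C@@H:7](C)[C@H:3]([CH:1]=[O:5])CCC`. These two products share their configuration at C7 and have opposite configurations at C3.

The forecaster reasoned that the chair would stagger the two developing pi systems, while a boat would hold them eclipsed face to face. It reasoned that the propyl group cis to oxygen would be forced into a pseudoaxial position in the chair, and that this would take away part of the chair's advantage. The forecaster judged that the eclipsing in the boat and the supposed closeness of the methyl and propyl groups there would still outweigh that single axial penalty, though it was mistaken about that closeness, since in the boat each group eclipses a hydrogen and not the other group. The forecaster expected that the chair path would have the lower barrier, by a reduced but clear margin.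

The level is ωB97M-V/def2-TZVP//B3LYP-D3(BJ)/def2-SVP in the gas phase and the energies are given in electronic energy, unless something else is named; a barrier is counted from the reactant at its lowest located minimum. On the ordering of the two paths, the blind forecast that the chair path would have the lower barrier holds: the barrier in electronic energy above the reactant at its lowest located minimum at ωB97M-V/def2-TZVP//B3LYP-D3(BJ)/def2-SVP in the gas phase on the chair path, 31.8 kcal/mol, is lower than that on the boat path, 36.0 kcal/mol. The blind forecast of 2.5 kcal/mol for the gap by which the chair path would lie below the other, both barriers taken in electronic energy above the reactant at its lowest located minimum at ωB97M-V/def2-TZVP//B3LYP-D3(BJ)/def2-SVP in the gas phase, came out 1.7 kcal/mol too small, which counts as a hit.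

What remains is to follow each path to its saddle point and to read the two changing bonds there, C3-C7 and O5-C4. The bond orders are of Wiberg's kind, in the IAO basis, at B3LYP-D3(BJ)/def2-SVP.

On the boat path, the optimised structure has lengths of 2.51 Å for C3-C7 and 2.06 Å for O5-C4 at the boat transition state. Of this pair of bonds, at the boat transition state, C3-C7 is less advanced than O5-C4. The chair path brings the same six atoms to a saddle point with lengths of 2.42 Å for C3-C7 and 1.99 Å for O5-C4 at the chair transition state. For the same pair, at the chair transition state, O5-C4 is further along than C3-C7.

Placed along the reaction coordinate, the transition state is central in both paths. In terms of bond order, the mean share of their change in bond order that the two forming and breaking bonds have made at the boat transition state, 45%, and that at the chair transition state, 45%, are about the same. Set beside these figures, the synchronicity at the boat transition state, 0.59, is smaller than that at the chair transition state, 0.67.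

Returning to the energies, the chair path is favoured over the boat path, of the paths computed, and the barrier in electronic energy above the reactant at its lowest located minimum at ωB97M-V/def2-TZVP//B3LYP-D3(BJ)/def2-SVP in the gas phase of the chair path lies 4.2 kcal/mol below that of the boat path. For the overall step, the reaction energy in electronic energy between the separate, relaxed molecules of the two sides at ωB97M-V/def2-TZVP//B3LYP-D3(BJ)/def2-SVP in the gas phase on the boat path, -15.5 kcal/mol, and that on the chair path, -16.2 kcal/mol, are about the same. A second pair of barriers comes with the geometries themselves: the barrier in electronic energy above the reactant at its lowest located minimum at B3LYP-D3(BJ)/def2-SVP in the gas phase on the boat path, 29.8 kcal/mol, is higher than that on the chair path, 25.9 kcal/mol.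

Does the O5-C4 distance at the transition state go along with the barrier here?

In this pair the lower barrier in electronic energy above the reactant at its lowest located minimum at ωB97M-V/def2-TZVP//B3LYP-D3(BJ)/def2-SVP in the gas phase goes with the shorter O5-C4 distance at the transition state.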